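The question is how high the barrier of the step `CC1C/[C:9]1=[CH:3]/[CH:6](C)[CH2:1][OH:4]>>CC1C[CH:9]1/[CH:3]=[CH:6]\C.[O:4]=[CH2:1]` comes out at each level of theory on one set of geometries.

The answer starts from the structures as drawn. C9 belongs to a three-membered ring, and another carbon of that ring bears a methyl group. C9 carries a double bond to C3, which holds one hydrogen and is joined to C6. C6 bears a methyl group and a hydroxymethyl arm: C1 is the methylene carbon of that arm, O4 is attached to C1, and H4 is attached to O4.

One bond forms and two break. C9-H4 forms, O4-H4 breaks, and C6-C1 breaks, so the arm departs as the small product built from C1 and O4. C1-O4 rises to a double bond, C6-C3 rises to a double bond, and C9-C3 drops to a single bond. The three-membered ring is still there in the larger product. At the saddle point the reacting atoms form a ring of six atoms.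

The saddle point and the minima on both sides were optimised at B3LYP-D3(BJ)/def2-SVP, and every other level here is a single point on those geometries. How high is the barrier at the level of the geometries? What do the single points give for the same saddle point? What reaction energy belongs to each level? How large is each shift?

For the energies, the level is B3LYP-D3(BJ)/def2-SVP in the gas phase and the energies are given in electronic energy, unless something else is named; a barrier is counted from the minimum at the reactant end of the path. The step has a barrier of 36.8 kcal/mol in electronic energy above the minimum at the reactant end of the path at B3LYP-D3(BJ)/def2-SVP in the gas phase. One single point gives a barrier of 37.4 kcal/mol in electronic energy above the minimum at the reactant end of the path at B3LYP/def2-SVP//B3LYP-D3(BJ)/def2-SVP in the gas phase. For the other single point the calculation finds a barrier of 42.9 kcal/mol in electronic energy above the minimum at the reactant end of the path at ωB97M-V/def2-TZVP//B3LYP-D3(BJ)/def2-SVP in the gas phase.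

Now the reaction energies. The step comes with a reaction energy of 6.5 kcal/mol in electronic energy between the minima at the two ends of the path at B3LYP-D3(BJ)/def2-SVP in the gas phase. The next entry is a reaction energy of 5.5 kcal/mol in electronic energy between the minima at the two ends of the path at B3LYP/def2-SVP//B3LYP-D3(BJ)/def2-SVP in the gas phase. The last is a reaction energy of 7.7 kcal/mol in electronic energy between the minima at the two ends of the path at ωB97M-V/def2-TZVP//B3LYP-D3(BJ)/def2-SVP in the gas phase.

What remains is the size of each shift, taken in the same order of levels. At B3LYP-D3(BJ)/def2-SVP, in electronic energy, the D3(BJ) dispersion term moves the barrier, counted from the minimum at the reactant end of the path, by 0.6 kcal/mol, which counts as about the same. The other single point differs in both functional and basis set, and here set against B3LYP-D3(BJ)/def2-SVP, ωB97M-V/def2-TZVP//B3LYP-D3(BJ)/def2-SVP raises the barrier, counted from the minimum at the reactant end of the path, by 6.1 kcal/mol, both in electronic energy in the gas phase.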